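Question: how high is the barrier for the rearrangement of the cyanohydrin `CC[C@@H:9](O)[C:4]#[N:6]` to its isocyanide `[C-]#[N+][C@H](O)CC`, and what does each level of theory make of one and the same saddle point?

Two bonds carry the whole step. C9-C4 breaks, and C9-N6 forms. With labels the reaction is `CC[C@@H:9](O)[C:4]#[N:6]>>CC[C@@H:9](O)[N+:6]#[C-:4]`. C9 is the carbon that bears the hydroxyl group, the ethyl group and one hydrogen; in the reactant it holds the cyano group through C4, in the product through N6. C4 and N6 stay triply bonded to each other on both sides as drawn. The product is drawn with a positive formal charge on N6 and a negative one on C4, while the reactant has no formal charges. No other atom changes its neighbours, so the two-atom unit has to turn round at C9 within a single step.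

Three things are open. How high does the saddle point lie above the cyanohydrin? What does the isocyanide cost against it? And how does the barrier differ when other levels are applied as single points to the same optimised structures, those of the saddle point and of the minima on both sides?

First the convention: the level is B3LYP-D3(BJ)/def2-SVP in the gas phase and the energies are given in electronic energy, unless something else is named; a barrier is counted from the minimum at the reactant end of the path. For the climb out of the reactant minimum, the geometry's own level yields a barrier of 54.1 kcal/mol in electronic energy above the minimum at the reactant end of the path at B3LYP-D3(BJ)/def2-SVP in the gas phase. Across the step the same calculation has a 14.9 kcal/mol reaction energy in electronic energy between the minima at the two ends of the path at B3LYP-D3(BJ)/def2-SVP in the gas phase.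

Now the other levels, one name at a time. The single points at the next level yield a barrier of 52.3 kcal/mol in electronic energy above the minimum at the reactant end of the path at M06-2X/def2-TZVP//B3LYP-D3(BJ)/def2-SVP in the gas phase. Beside it stands a 15.0 kcal/mol reaction energy in electronic energy between the minima at the two ends of the path at M06-2X/def2-TZVP//B3LYP-D3(BJ)/def2-SVP in the gas phase. Set against the starting value, in electronic energy in the gas phase, the change from B3LYP-D3(BJ)/def2-SVP to M06-2X/def2-TZVP//B3LYP-D3(BJ)/def2-SVP lowers the barrier, counted from the minimum at the reactant end of the path, by 1.8 kcal/mol.

The third level returns a barrier of 51.1 kcal/mol in electronic energy above the minimum at the reactant end of the path at ωB97M-V/def2-TZVP//B3LYP-D3(BJ)/def2-SVP in the gas phase. For the two ends of the path it comes to a 15.3 kcal/mol reaction energy in electronic energy between the minima at the two ends of the path at ωB97M-V/def2-TZVP//B3LYP-D3(BJ)/def2-SVP in the gas phase. As for the shift, in electronic energy in the gas phase, the change from B3LYP-D3(BJ)/def2-SVP to ωB97M-V/def2-TZVP//B3LYP-D3(BJ)/def2-SVP lowers the barrier, counted from the minimum at the reactant end of the path, by 3.0 kcal/mol.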